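A: The forecaster saw the drawn reaction, `C[CH2:1][CH:6]1C[C:5]1(N)[C:3](N)=[CH2:2]>>C/[CH:1]=[CH:6]\C/[C:5](N)=[C:3](/N)[CH3:2]`, the list of bonds that change, and the method. It saw no number from the calculation.

B: What do the drawings themselves say?

A: In the reactant, C5 and C6 are two corners of a three-membered ring. C5 bears an amino group and the carbon C3, which bears a second amino group and is doubly bonded to C2. C6 bears C1, which holds H1. In the product, C5-C6 breaks, C1-H1 breaks, and C2-H1 forms. C6-C1 rises to a double bond, C5-C3 rises to a double bond, and C2-C3 drops to a single bond. The reacting atoms H1, C1, C6, C5, C3 and C2 make a ring of six at the saddle point.

B: How did the forecaster reason toward the height of the barrier?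

A: The forecaster reasoned that the amino group on C5 would weaken the adjacent ring bonds. It thought the amino group on C3 would make C2 a willing acceptor of the hydrogen. The forecaster concluded that both effects should bring the barrier below that of a plain alkyl analogue.

B: And the position of the transition state?

A: The forecaster expected opening the small ring to release much energy, and it expected the amino-substituted alkene to bring the product down further. Because of that it expected an early transition state. C1-H1 should then be stretched only a little. The forecaster thought the ring bond C5-C6 was weak and would be more advanced, though not broken.

B: Then the geometry first.

A: The saddle point shows lengths of 1.54 Å for C2-H1 and 1.29 Å for C1-H1 and 2.12 Å for C5-C6 at the transition state.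

B: How far has each bond changed there?

A: A word on definitions: charges are IAO charges and bond orders are Wiberg bond orders in the IAO basis, at B3LYP-D3(BJ)/def2-SVP on the data set's geometries. On the three bonds that form or break: C2-H1 stands at 37% of its change in bond order at the transition state, C1-H1 stands at 41% of its change in bond order, and C5-C6 stands at 63% of its change in bond order. Across them, on average the three forming and breaking bonds stand at 47% of their change in bond order.

B: Now the energies. On what footing?

A: The convention is this: barriers are counted from the reactant as the data set optimised it on its own; unless something else is named they are given in electronic energy, in the gas phase, at B3LYP-D3/TZVP. Bond orders and charges are ours, at B3LYP-D3(BJ)/def2-SVP on the geometries of the RGD1 data set; the energies are that set's own, at B3LYP-D3/TZVP; the set assigned the saddle point to this reaction with a trained classifier, and it reports no path followed from it at a DFT level. The calculation gives a barrier of 36.3 kcal/mol in electronic energy at B3LYP-D3/TZVP in the gas phase (above the reactant as the data set optimised it on its own).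

B: And the two sides against each other?

A: The calculation gives a reaction energy of -7.6 kcal/mol in electronic energy at B3LYP-D3/TZVP in the gas phase (between the molecules of the two sides, each as the data set optimised it on its own). For the way back it gives a reverse barrier of 43.9 kcal/mol in electronic energy at B3LYP-D3/TZVP in the gas phase (above the product as the data set optimised it on its own).

B: Take the verdicts one at a time. The barrier?

A: On the barrier: the blind forecast of 26.0 kcal/mol for the barrier in electronic energy at B3LYP-D3/TZVP in the gas phase (above the reactant as the data set optimised it on its own) was 10.3 kcal/mol too low.

B: The position of the saddle point?

A: On that: the blind forecast that the transition state would be early does not hold: the saddle point is central.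

B: The bond to hydrogen?

A: On C1-H1: the blind forecast of 1.32 Å for C1-H1 at the transition state was 0.03 Å too long, which counts as a hit.

B: And the ring bond?

A: On C5-C6: the forecast of 1.92 Å for C5-C6 was 0.20 Å too short.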